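In `[CH:4]#[N+:3][CH2-:7].CC(=O)OC[C:8]1=[CH:5]CCC1>>CC(=O)OC[C@@:8]12CCC[C@@H:5]1[CH:4]=[N:3][CH2:7]2` two bonds have to be made, C4-C5 and C7-C8. No bond has to break outright, N3-C4 drops from a triple to a double bond, and C5-C8 drops to a single bond. Look at the partners one at a time. In `[CH:4]#[N+:3][CH2-:7]`, C4 is the carbon at the end of the triple bond to N3, N3 carries the formal positive charge, and C7 is the methylene end with the formal negative charge. In `CC(=O)OC[C:8]1=[CH:5]CCC1`, the double bond is part of a five-membered carbon ring: C5 has one hydrogen, and C8 carries the side chain with the ester group. The product has a new five-membered ring of C4, N3, C7, C8 and C5, and that ring shares C5-C8 with the carbon ring. C8 ends up bonded to four carbons.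

As drawn, from left to right, this step is a 1,3-dipolar cycloaddition of a nitrile ylide to an alkene.

The saddle point and the minima on both sides were optimised at B3LYP-D3(BJ)/def2-SVP, and each other level here is a single point on those geometries. A barrier quoted to a synthetic chemist like me is always a barrier at some level, so I want to see this one at every level on hand. How high is the barrier for this pair? How much energy separates the two sides? And how far do those numbers differ from level to level?

The setting, unless another is named: electronic energy, B3LYP-D3(BJ)/def2-SVP, the gas phase, with a barrier measured from the separated molecules.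

For the step itself, the calculation arrives at a barrier of 4.0 kcal/mol in electronic energy above the separated molecules at B3LYP-D3(BJ)/def2-SVP in the gas phase. Between the two sides of the drawing there is a reaction energy of -71.6 kcal/mol in electronic energy between the separate, relaxed molecules of the two sides at B3LYP-D3(BJ)/def2-SVP in the gas phase.

Now take the level whose name shares its stem with the geometry's own, B3LYP/6-31G(d). What does it give for the same saddle point? The answer is a barrier of 10.9 kcal/mol in electronic energy above the separated molecules at B3LYP/6-31G(d)//B3LYP-D3(BJ)/def2-SVP in the gas phase. For the two sides it has a reaction energy of -65.9 kcal/mol in electronic energy between the separate, relaxed molecules of the two sides at B3LYP/6-31G(d)//B3LYP-D3(BJ)/def2-SVP in the gas phase. Set beside the starting figure, going from B3LYP-D3(BJ)/def2-SVP to B3LYP/6-31G(d)//B3LYP-D3(BJ)/def2-SVP, in electronic energy in the gas phase, raises the barrier, counted from the separated molecules, by 6.9 kcal/mol.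

Two levels remain, with names from another family: ωB97M-V/def2-TZVP and ωB97X-D/6-311+G(d,p). Take them in that order, barrier and then the two sides, and each time the shift against the geometry's own level. The single point on the saddle comes to a barrier of 7.4 kcal/mol in electronic energy above the separated molecules at ωB97M-V/def2-TZVP//B3LYP-D3(BJ)/def2-SVP in the gas phase. The two sides are then separated by a reaction energy of -77.5 kcal/mol in electronic energy between the separate, relaxed molecules of the two sides at ωB97M-V/def2-TZVP//B3LYP-D3(BJ)/def2-SVP in the gas phase. As for the shift, going from B3LYP-D3(BJ)/def2-SVP to ωB97M-V/def2-TZVP//B3LYP-D3(BJ)/def2-SVP, in electronic energy in the gas phase, raises the barrier, counted from the separated molecules, by 3.4 kcal/mol.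

The last level on hand remains to be read. Its single point comes to a barrier of 7.2 kcal/mol in electronic energy above the separated molecules at ωB97X-D/6-311+G(d,p)//B3LYP-D3(BJ)/def2-SVP in the gas phase. Between the two sides it has a reaction energy of -78.3 kcal/mol in electronic energy between the separate, relaxed molecules of the two sides at ωB97X-D/6-311+G(d,p)//B3LYP-D3(BJ)/def2-SVP in the gas phase. As for its shift, going from B3LYP-D3(BJ)/def2-SVP to ωB97X-D/6-311+G(d,p)//B3LYP-D3(BJ)/def2-SVP, in electronic energy in the gas phase, raises the barrier, counted from the separated molecules, by 3.2 kcal/mol.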